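A: The bonds at stake are marked in `CC(=O)O[C@H]1C[C@H:8]2[N:9]=[N:5][C@@H:6]1[CH:2]=[N:1]2>>CC(=O)O[C@H]1C[CH:8]=[N:1][CH:2]=[CH:6]1.[N:5]#[N:9]`. C6-N5 and N9-C8 break. No bond forms between atoms that stood apart.

B: And the other labelled atoms?

A: C6-C2 rises to a double bond, C8-N1 rises to a double bond, N1-C2 drops to a single bond, and N5-N9 rises to a triple bond.

B: Read the left side for me. Where are C6 and C8?

A: They are the bridgeheads of the bicyclic frame. Three bridges of two atoms each join them: N5 and N9, then C2 and N1, then a methylene carbon and the carbon with the acetoxy group.

B: So cutting those two bonds takes out the nitrogen bridge.

A: Yes. N5 and N9 leave as a molecule of their own, and a six-membered ring remains, made of N1, C2, C6, C8 and the two carbons of the third bridge. The acetoxy group keeps all its bonds as drawn.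

B: How do we class the step?

A: The step drawn here, read from left to right, is a retro-Diels-Alder loss of dinitrogen from the bicyclic adduct of an azine and an alkene.

B: Which structures carry the energies?

A: The saddle point and the minima on both sides were optimised at B3LYP-D3(BJ)/def2-SVP. Each other level here is a single point on those structures.

B: Then two questions are open. How high is the saddle point above the reactant, and how far does that number differ from level to level?

A: To fix the terms, unless something else is named, an energy here is an electronic energy at B3LYP-D3(BJ)/def2-SVP in the gas phase, and a barrier is counted from the reactant at its lowest located minimum. The reactant faces a barrier in electronic energy above the reactant at its lowest located minimum at B3LYP-D3(BJ)/def2-SVP in the gas phase that comes to 6.9 kcal/mol.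

B: And the single points, in turn?

A: The first of them gives a barrier in electronic energy above the reactant at its lowest located minimum at B3LYP-D3(BJ)/def2-TZVP//B3LYP-D3(BJ)/def2-SVP in the gas phase that comes to 5.7 kcal/mol.

B: The next?

A: Next comes a barrier in electronic energy above the reactant at its lowest located minimum at M06-2X/6-311+G(d,p)//B3LYP-D3(BJ)/def2-SVP in the gas phase that comes to 9.1 kcal/mol.

B: And the remaining one?

A: That single point returns a barrier in electronic energy above the reactant at its lowest located minimum at M06-2X/def2-TZVP//B3LYP-D3(BJ)/def2-SVP in the gas phase that comes to 9.0 kcal/mol.

B: Now the energy between the two sides. What separates the products from the reactant?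

A: The calculation opens with a reaction energy in electronic energy between the separate, relaxed molecules of the two sides at B3LYP-D3(BJ)/def2-SVP in the gas phase that comes to -31.5 kcal/mol.

B: And the single points, in the same order?

A: The first stands at a reaction energy in electronic energy between the separate, relaxed molecules of the two sides at B3LYP-D3(BJ)/def2-TZVP//B3LYP-D3(BJ)/def2-SVP in the gas phase that comes to -37.3 kcal/mol.

B: The next?

A: Next comes a reaction energy in electronic energy between the separate, relaxed molecules of the two sides at M06-2X/6-311+G(d,p)//B3LYP-D3(BJ)/def2-SVP in the gas phase that comes to -34.9 kcal/mol.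

B: And the remaining one?

A: That single point returns a reaction energy in electronic energy between the separate, relaxed molecules of the two sides at M06-2X/def2-TZVP//B3LYP-D3(BJ)/def2-SVP in the gas phase that comes to -36.4 kcal/mol.

B: Back to the saddle point. Set against the geometry's own level, what does each single point do to the barrier?

A: Taking them in the same order, in electronic energy in the gas phase, the change from B3LYP-D3(BJ)/def2-SVP to B3LYP-D3(BJ)/def2-TZVP//B3LYP-D3(BJ)/def2-SVP lowers the barrier, counted from the reactant at its lowest located minimum, by 1.1 kcal/mol.

B: The next?

A: Here, in electronic energy in the gas phase, the change from B3LYP-D3(BJ)/def2-SVP to M06-2X/6-311+G(d,p)//B3LYP-D3(BJ)/def2-SVP raises the barrier, counted from the reactant at its lowest located minimum, by 2.3 kcal/mol.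

B: And the remaining one?

A: Lastly, in electronic energy in the gas phase, the change from B3LYP-D3(BJ)/def2-SVP to M06-2X/def2-TZVP//B3LYP-D3(BJ)/def2-SVP raises the barrier, counted from the reactant at its lowest located minimum, by 2.1 kcal/mol.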